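Take the structures as drawn: `COC(=O)C[C:3]#[C:1][C:4]1([O:7][S:9]C)CCC1>>COC(=O)C[C:3](=[C:1]=[C:4]1CCC1)[S@@:9](C)=[O:7]`. C4 is a carbon of the cyclobutane ring and carries O7; O7 is bonded to S9, and S9 carries a methyl group. C4 is also bonded to C1, one end of the triple bond, and the other end, C3, carries a methylene that leads to the methyl ester group. On the right, C3-S9 forms and C4-O7 breaks, while C1-C4 and O7-S9 each rise to a double bond and C1-C3 drops from a triple to a double bond. At the transition state the reacting atoms form a ring of five atoms. As drawn, from left to right, this step is a [2,3]-sigmatropic rearrangement of a propargylic sulfenate to an allenyl sulfoxide.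

What should such a step cost? The forecaster reasoned that the lone pair on sulfur would be nucleophilic and that the carbon-oxygen bond at the tertiary ring carbon would break easily. The forecaster judged that the cyclic transition state would be loose and early, and that the barrier would be modest. And what should the step release? The forecaster reasoned that the sulfur-oxygen bond of the sulfoxide would be much stronger than the one in the sulfenate. It thought that the exocyclic double bond at C4 would cost some energy, but that the new sulfur-oxygen bond would still dominate. The forecaster concluded that the step should be clearly exothermic.

How high is the barrier, then? The terms need fixing before any number: what follows is electronic energy at ωB97M-V/def2-TZVP on geometries from B3LYP-D3(BJ)/def2-SVP in the gas phase, with each barrier counted from the reactant at its lowest located minimum, wherever nothing else is named. On those terms the saddle point stands at a barrier of 23.7 kcal/mol above the reactant at its lowest located minimum, in electronic energy at ωB97M-V/def2-TZVP//B3LYP-D3(BJ)/def2-SVP in the gas phase. The blind forecast of 17.0 kcal/mol for the barrier in electronic energy above the reactant at its lowest located minimum at ωB97M-V/def2-TZVP//B3LYP-D3(BJ)/def2-SVP in the gas phase came out 6.7 kcal/mol too low.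

What does a bare electronic energy leave out? With zero-point energy the figure is a barrier of 22.6 kcal/mol above the reactant at its lowest located minimum, in electronic energy with zero-point energy at ωB97M-V/def2-TZVP//B3LYP-D3(BJ)/def2-SVP in the gas phase. The enthalpy of activation is the enthalpy difference between the saddle point and the reactant: the electronic energy difference with zero-point and thermal energy added at constant pressure. Enthalpy answers with a barrier of 22.3 kcal/mol above the reactant at its lowest located minimum, in enthalpy at ωB97M-V/def2-TZVP//B3LYP-D3(BJ)/def2-SVP in the gas phase. Free energy comes next, and the harmonic treatment gives a barrier of 24.5 kcal/mol above the reactant at its lowest located minimum, in free energy (harmonic, 1 atm) at ωB97M-V/def2-TZVP//B3LYP-D3(BJ)/def2-SVP in the gas phase. Treating the low modes differently gives a barrier of 23.6 kcal/mol above the reactant at its lowest located minimum, in free energy (low modes after Grimme, 1 atm) at ωB97M-V/def2-TZVP//B3LYP-D3(BJ)/def2-SVP in the gas phase. Does the standard state matter? The harmonic treatment then gives a barrier of 24.5 kcal/mol above the reactant at its lowest located minimum, in free energy (harmonic, 1 M) at ωB97M-V/def2-TZVP//B3LYP-D3(BJ)/def2-SVP in the gas phase, and the low-mode treatment gives a barrier of 23.6 kcal/mol above the reactant at its lowest located minimum, in free energy (low modes after Grimme, 1 M) at ωB97M-V/def2-TZVP//B3LYP-D3(BJ)/def2-SVP in the gas phase.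

Is the answer tied to one functional? Level after level on the same structures (the saddle point and the minima on both sides, from B3LYP-D3(BJ)/def2-SVP), the barrier in electronic energy above the reactant at its lowest located minimum in the gas phase reads 21.5 kcal/mol at B3LYP-D3(BJ)/def2-SVP, 29.4 kcal/mol at M06-2X/6-31G(d), 23.1 kcal/mol at PBE0-D3(BJ)/def2-SVP and 23.7 kcal/mol at ωB97M-V/def2-TZVP. Each can be held against the geometry's own level. Set against B3LYP-D3(BJ)/def2-SVP, M06-2X/6-31G(d)//B3LYP-D3(BJ)/def2-SVP raises the barrier, counted from the reactant at its lowest located minimum, by 7.9 kcal/mol; both barriers are in electronic energy in the gas phase. Set against B3LYP-D3(BJ)/def2-SVP, PBE0-D3(BJ)/def2-SVP//B3LYP-D3(BJ)/def2-SVP raises the barrier, counted from the reactant at its lowest located minimum, by 1.6 kcal/mol; both barriers are in electronic energy in the gas phase.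

What of a surrounding medium? At B3LYP-D3(BJ)/def2-SVP, in electronic energy, a conductor-like polarizable continuum model of acetonitrile in place of the gas phase moves the barrier, counted from the reactant at its lowest located minimum, by 0.9 kcal/mol: the two values count as about the same, and at B3LYP-D3(BJ)/def2-SVP, in electronic energy, the SMD (solvation model based on density) continuum model of acetonitrile in place of the gas phase moves the barrier, counted from the reactant at its lowest located minimum, by 0.9 kcal/mol: the two values count as about the same. At B3LYP-D3(BJ)/def2-SVP, in electronic energy, a conductor-like polarizable continuum model of toluene in place of the gas phase moves the barrier, counted from the reactant at its lowest located minimum, by 0.5 kcal/mol: the two values count as about the same, and at B3LYP-D3(BJ)/def2-SVP, in electronic energy, the SMD (solvation model based on density) continuum model of toluene in place of the gas phase moves the barrier, counted from the reactant at its lowest located minimum, by 0.3 kcal/mol: the two values count as about the same.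

Where does the step lead? The path has a reaction energy of 2.2 kcal/mol between the minima at the two ends of the path, in electronic energy at ωB97M-V/def2-TZVP//B3LYP-D3(BJ)/def2-SVP in the gas phase. The same path also has a reaction energy of 10.0 kcal/mol between the minima at the two ends of the path, in electronic energy at B3LYP-D3(BJ)/def2-SVP in the gas phase. The two species have a reaction energy of -0.5 kcal/mol between the reactant and the product, each at its lowest located minimum, in electronic energy at ωB97M-V/def2-TZVP//B3LYP-D3(BJ)/def2-SVP in the gas phase. The blind forecast of -21.0 kcal/mol for the reaction energy in electronic energy between the reactant and the product, each at its lowest located minimum at ωB97M-V/def2-TZVP//B3LYP-D3(BJ)/def2-SVP in the gas phase came out 20.5 kcal/mol too low. By experiment this kind of rearrangement runs downhill, even where a calculation makes it uphill: in solution, propargylic sulfenates as a rule turn wholly into the allenyl sulfoxides.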